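Start with the frontier orbitals of the two molecules: partner A is `CCO[C:2]1=[CH:11][CH:12]=[C:7](C)[CH2:3][CH2:13]1`, which bears H13, C2, C3, H3, C7, C11, C12 and C13, and partner B is `[CH:8]#[C:10]Cl`, which bears C8 and C10. The calculation places the HOMO of partner A at -5.0 eV at B3LYP-D3(BJ)/def2-SVP and the LUMO of partner A at -0.2 eV at B3LYP-D3(BJ)/def2-SVP. Partner B has the HOMO of partner B at -7.5 eV at B3LYP-D3(BJ)/def2-SVP and the LUMO of partner B at 0.9 eV at B3LYP-D3(BJ)/def2-SVP. Which pairing of filled and empty orbital has the narrower gap? The gap from the HOMO of partner A to the LUMO of partner B at B3LYP-D3(BJ)/def2-SVP, 6.0 eV, is smaller than the gap from the HOMO of partner B to the LUMO of partner A at B3LYP-D3(BJ)/def2-SVP, 7.3 eV.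

Now the structures. The step as drawn is `CCO[C:2]1=[CH:11][CH:12]=[C:7](C)[CH2:3][CH2:13]1.Cl[C:10]#[CH:8]>>CCO[c:2]1[cH:11][cH:12][c:7](C)[cH:3][cH:13]1.Cl[CH:10]=[CH2:8]`. As drawn, from left to right, this step is a transfer of two hydrogens from a cyclohexadiene to an alkyne, drawn as one step.

Two bonds form, H3-C8 and H13-C10, and two break, H3-C3 and C13-H13. C3 and C13 are bonded to each other, so both hydrogens leave neighbouring ring carbons. The ethoxy group stands on C2, next to C13, and the methyl group stands on C7, next to C3. Chlorine stands on C10. Do all four bonds change in one motion, how far has each come at the saddle point, and what does the climb cost?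

How long are these four bonds at the transition state? The saddle point shows lengths of 1.56 Å for H3-C8 and 1.51 Å for H13-C10 and 1.24 Å for H3-C3 and 1.24 Å for C13-H13 at the transition state. Where did the two breaking bonds begin? Partner A starts with H3-C3 measuring 1.10 Å at the reactant end of the path and C13-H13 measuring 1.11 Å.

Where does the saddle point lie between reactant and product? Here the bond orders are of Wiberg's kind, in the IAO basis and the charges are IAO charges, at B3LYP-D3(BJ)/def2-SVP. The four forming and breaking bonds have made 32% of their change in bond order on average at the transition state, and this is an early transition state.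

Do the bonds move in one sweep or in separate stages? Along the path the bonds change in one stage, and along the path H13-C10 and H3-C8 change together. Likewise, along the path H3-C3 and C13-H13 change together. The calculation adds a synchronicity of 0.98 at the transition state.

Which partner gives up electrons on the way there? Partner A has given up 0.16 e of charge at the transition state, and partner B has taken up 0.16 e of charge at the transition state.

How high is the climb? Energies are given in electronic energy at ωB97M-V/def2-TZVP//B3LYP-D3(BJ)/def2-SVP in the gas phase and a barrier is counted from the complex of the two partners, unless something else is named. This step has a barrier that comes to 36.1 kcal/mol above the complex of the two partners, in electronic energy at ωB97M-V/def2-TZVP//B3LYP-D3(BJ)/def2-SVP in the gas phase.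

What does it cost to bend each partner into shape? The electronic distortion energy of partner A at B3LYP-D3(BJ)/def2-SVP in the gas phase, 22.7 kcal/mol, is larger than that of partner B, 16.2 kcal/mol. Set against that stands an electronic interaction energy of -16.0 kcal/mol between the two distorted partners at the transition state at B3LYP-D3(BJ)/def2-SVP in the gas phase.

Where does the path end? The step closes with a -54.5 kcal/mol reaction energy between the minima at the two ends of the path, in electronic energy at ωB97M-V/def2-TZVP//B3LYP-D3(BJ)/def2-SVP in the gas phase.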